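Notes to self on this diazo step. The forecaster could see the structures, the bonds that change, the level and the medium; it could see no number of the calculation.

Here is what lay in front of it: `[CH2:4]=[N+:7]=[N-:1].CCOC(=O)C[C:9]#[CH:3]>>CCOC(=O)C[C:9]1=[CH:3][CH2:4][N:7]=[N:1]1`. As drawn, from left to right, this step is a 1,3-dipolar cycloaddition of a diazo compound to an alkyne. Partner A is `[CH2:4]=[N+:7]=[N-:1]`, which bears N1, C4 and N7, and partner B is `[CH:3]#[C:9]CC(=O)OCC`, which bears C3 and C9.

Reading the drawing first. C4 is the carbon end of partner A, N7 is its middle nitrogen with the formal plus charge, and N1 is its terminal nitrogen with the formal minus charge. C3 is the terminal carbon of the triple bond and still carries its hydrogen. C9 is the inner alkyne carbon. It carries a methylene group, and that methylene group carries the ester group. Two bonds form, C4-C3 and N1-C9. C4-N7 drops to a single bond, and C3-C9 is drawn triple in partner B and double in the product. The product has a ring of five atoms: C9, C3, C4, N7 and N1. The methylene group stays on C9, so the ester group ends up outside the ring.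

Now the reasoning from the structures alone. The forecaster reasoned that the methylene group on C9 should keep the ester group out of conjugation with the triple bond. The forecaster judged partner B to be close to an unactivated terminal alkyne. It expected partner B to react without strong activation, and it expected none of the acceleration that a conjugated carbonyl would provide. The forecaster inferred its barrier from those two points.

For the lengths, the forecaster argued that C4 should be the more nucleophilic end of partner A. It reasoned that C4-C3 should therefore be the shorter distance at the transition state, and that N1-C9 should be the longer one. The forecaster expected both distances to be still some way from their final bond lengths, and it expected the alkyne to be bent only partway. The forecaster concluded that the transition state should be early because forming two sigma bonds at the cost of two pi bonds should release energy.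

On to the calculation. The path runs in one stage. The optimised transition state has C4-C3 measuring 2.24 Å at the transition state. The forecast of 2.20 Å for C4-C3 is 0.04 Å shorter than the calculated value and counts as a hit. Turning to the second new bond, the same structure has N1-C9 measuring 2.38 Å. The forecast of 2.50 Å for N1-C9 is 0.12 Å longer than the calculated value and counts as a hit. For scale, the product has C4-C3 measuring 1.49 Å at the product end of the path and N1-C9 measuring 1.44 Å.

Next, how high the climb is. What follows is electronic energy at ωB97X-D/def2-TZVP on geometries from B3LYP-D3(BJ)/def2-SVP in the gas phase, with each barrier counted from the separated molecules, wherever nothing else is named. The frontier orbitals of the two partners come first: the gap from the HOMO of partner B to the LUMO of partner A at B3LYP-D3(BJ)/def2-SVP, 5.9 eV, is smaller than the gap from the HOMO of partner A to the LUMO of partner B at B3LYP-D3(BJ)/def2-SVP, 6.2 eV. The climb can also be taken apart by partner. The 15.9 kcal/mol of electronic energy to distort partner A, the 8.6 kcal/mol of electronic energy to distort partner B and the electronic interaction energy of -11.6 kcal/mol between them add up to the barrier of 12.9 kcal/mol in electronic energy above the separated molecules at B3LYP-D3(BJ)/def2-SVP in the gas phase. With the triple-zeta basis on the same geometries, the calculation arrives at a barrier that comes to 17.7 kcal/mol in electronic energy above the separated molecules at ωB97X-D/def2-TZVP//B3LYP-D3(BJ)/def2-SVP in the gas phase. The blind forecast of 14.0 kcal/mol for the barrier in electronic energy above the separated molecules at ωB97X-D/def2-TZVP//B3LYP-D3(BJ)/def2-SVP in the gas phase lies 3.7 kcal/mol under the calculated value. The step as a whole comes with a reaction energy that comes to -58.5 kcal/mol in electronic energy between the separate, relaxed molecules of the two sides at ωB97X-D/def2-TZVP//B3LYP-D3(BJ)/def2-SVP in the gas phase.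

Last question: how far the bonds have come at the top of the climb. By bond order is meant the Wiberg bond order in the IAO basis, by charge the IAO charge, at B3LYP-D3(BJ)/def2-SVP. The two new bonds appear as C4-C3 with a bond order of 0.32 at the transition state and N1-C9 with a bond order of 0.23. The bonds inside the two partners stand as C4-N7 with a bond order of 1.33, C3-C9 with a bond order of 2.58 and N7-N1 with a bond order of 2.30. C4-C3 stands at 30% of its change in bond order, and N1-C9 stands at 21% of its change in bond order. The pair of new bonds comes with a synchronicity of 0.81 at the transition state. On average the two forming bonds stand at 26% of their change in bond order at the transition state. The blind forecast that the transition state would be early holds: the transition state is early.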